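`Fc1cccc(/[CH:8]=[S+:9]/[O-:7])c1.FC(F)(F)[C:1]#[CH:2]`

The ring of atoms in which the bonds change is a ring of five at the saddle point, C8, S9, O7, C1 and C2, and the reaction as drawn is `Fc1cccc(/[CH:8]=[S+:9]/[O-:7])c1.FC(F)(F)[C:1]#[CH:2]>>Fc1cccc([C@@H:8]2[S:9][O:7][C:1](C(F)(F)F)=[CH:2]2)c1`. Three of those atoms come from the reactant with the aryl group: C8 carries the meta-fluorophenyl group and one hydrogen, it is double-bonded to S9, and S9 carries O7. As drawn, S9 has a formal positive charge and O7 a formal negative charge, so this reactant brings a three-atom chain with charges written on it. The other two atoms are the alkyne carbons of the second reactant: C1 carries the trifluoromethyl group, and C2 is the terminal carbon with its hydrogen.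

Now put the two ends of the chain onto the alkyne. The drawn product gives the pairing: C8 joins the terminal carbon C2, and O7 joins C1, the carbon with the trifluoromethyl group. So two bonds form, C8-C2 and O7-C1, in the same step. C8-S9 drops to a single bond. C2-C1 goes from triple to double in the drawing, and that double bond stands in the product ring. O7 stays attached to S9, so the product ring runs C8, S9, O7, C1, C2 and back to C8, with five atoms and no formal charges drawn. C8 now bears four different groups: the aryl group, a hydrogen, S9 and C2. The product is drawn as one stereoisomer at that carbon.

How high is the barrier for this step?

No structure was relaxed in a solvent: each number there rests on single points at the gas-phase geometries and is set against the gas phase; energies are electronic, at B3LYP-D3(BJ)/def2-SVP, the barrier counted from the complex of the two partners; 0.5 kcal/mol or less counts as about the same. The calculation finds a barrier of 13.0 kcal/mol in the gas phase for this step. In the conductor-like model acetonitrile raises the barrier by 1.4 kcal/mol and toluene raises it by 0.8 kcal/mol. In SMD acetonitrile raises the barrier by 0.9 kcal/mol and toluene raises it by 0.4 kcal/mol: the second counts as about the same as in the gas phase. For each solvent the two continuum models, the conductor-like one and SMD, give barriers within 0.5 kcal/mol of each other. Charges are IAO charges. The labelled atoms are C8, S9 and O7 of the aryl reactant and C1 and C2 of the alkyne; at them C8-C2 and O7-C1 form, C8-S9 drops to a single bond, and C2-C1 goes from triple to double. The labelled atoms bear 0.39 e less charge, whatever its sign, at the transition state than at the reactant end of the path. In every 100 steps computed alike whose labelled atoms bear over 0.10 e less charge, signs aside, at the transition state, acetonitrile in the conductor-like model lowers the barrier in 30, raises it in 35 and leaves it about the same in 35: this step belongs to the 35 with the higher barrier; in SMD acetonitrile raises this step's barrier.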